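`c1c[c:5](c(cc1)[NH2:8])[NH:2][C:1]([c:7]1sc(Nc2cc(CN3CCN(CC3)CC)nc(C)n2)n[cH:3]1)=[O:6]`

Next to the moving part stand a thiazole ring and a benzene ring: the carbonyl carbon C1 is bonded to the ring carbon C7 of the thiazole, and the amide nitrogen N2 carries H2 and the benzene ring through its carbon C5. The ring carbon beside C5 bears an amino group, which holds H8. Beyond the thiazole, an amino link runs to a pyrimidine ring, and a methylene carbon joins that ring to a piperazine ring with an ethyl group. The molecule in full is `c1c[c:5](c(cc1)[NH2:8])[NH:2][C:1]([c:7]1sc(Nc2cc(CN3CCN(CC3)CC)nc(C)n2)n[cH:3]1)=[O:6]`. The moving part is the bond C1-N2. The motion is a rotation around the carbon-nitrogen bond of an N-aryl amide. Before the turn C5 stands on the side of O6, and after the turn H2 does. OrbMol v2 (a neural network potential) gave the energies and geometries.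

The forecast was made blind: the forecaster saw a note on the starting form, the drawing and the kind of step, and no number. It took the barrier to come mainly from the loss of nitrogen lone-pair donation into the carbonyl at a perpendicular saddle point, and it began from the figure for an ordinary secondary amide in the gas phase. It then reasoned that the aryl ring on N2 competed for that lone pair and that the electron-rich thiazole on C1 donated into the carbonyl, which weakened the ground-state resonance and lowered the barrier. In the start it saw H8 reaching O6 in a weak hydrogen bond that favoured that form and was lost on rotation, with the amino nitrogen perhaps also interacting with H2. At the end it pictured H2 facing O6 and the aryl ring forced to twist beside the thiazole, with crowding and a poorer dipole alignment, and it added the cost of the lost hydrogen bond to what a plain anilide pays. At the saddle point it had C1-N2 giving up its partial double-bond character and stretching, while the nitrogen pyramidalized and its lone pair shifted partly toward the ring.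

The measure is gas-phase electronic energy, from the starting form, unless said otherwise. The calculation places a saddle point 12.2 kcal/mol above the start in electronic energy. The barrier belongs to a single initial conformer. On the barrier in electronic energy the forecaster offered 15.5 kcal/mol, which is 3.3 kcal/mol too high. Thermal corrections yield 11.9 kcal/mol as the free energy of activation at 298 K and one atmosphere (Grimme's treatment of low modes). OrbMol v2 mimics ωB97M-V with def2-TZVPD. The step ends 1.3 kcal/mol above its start in electronic energy. The profile also holds a return barrier of 10.9 kcal/mol in electronic energy. In free energy at 298 K the end lies at 0.3 kcal/mol against the start. The guess for end minus start in electronic energy, 4.5 kcal/mol, ended up 3.2 kcal/mol too high.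

The geometry follows. C1-N2 runs from 1.36 Å before the turn to 1.44 Å at the saddle point and to 1.36 Å after the turn. On the axis at the transition state the forecaster offered 1.43 Å, which is 0.01 Å too short. At the transition state the total of the bond angles around N2 comes to about 330°; it is 359° before the turn and 360° after the turn. At the transition state C1-C7 measures 1.45 Å; it is 1.48 Å before the turn and 1.48 Å after the turn. The twist about C7-C1 (zero when flat) reads about 0° in the transition state, against about 5° before the turn and about 5° after the turn. The torsion O6-C1-N2-H2 reads 65° at the transition state, against about -175° before the turn and about 0° after the turn. The torsion O6-C1-N2-C5 goes from about -5° through -55° at the transition state to about -175°. At the saddle point both groups on N2 lean toward O6, one on each face of the carbonyl plane. H8···O6 goes from 2.0 Å through 2.2 Å in the transition state to 3.3 Å. Only one of the two ways over the top was calculated.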